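Problem. A methanol carbon-hydrogen bond adds across the divalent carbon of a hydrazine-substituted partner: `[H]/[C-:1]=[NH+:6]/N(C)NC.O[CH3:8]>>CNN(C)[NH:6][CH2:1][CH2:8]O`. How high is the barrier, and of the two new bonds to C1, which is further along at the transition state? The convention for the answer: barriers are counted from the separate reactants, each as the data set optimised it on its own; unless something else is named they are given in electronic energy, in the gas phase, at B3LYP-D3/TZVP. The energies are the RGD1 data set's own, at B3LYP-D3/TZVP; the set assigned the saddle point to this reaction with a trained classifier and reports no path followed from it at a DFT level; bond orders and charges are ours, at B3LYP-D3(BJ)/def2-SVP on the data set's geometries.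

Solution. Begin with what is drawn. In `[H]/[C-:1]=[NH+:6]/N(C)NC` the carbon C1 carries one hydrogen and a formal negative charge, and it is double-bonded to N6, which carries the formal positive charge and sits at the head of a chain of two further nitrogens, each bearing a methyl group. The other reactant, `O[CH3:8]`, is methanol, with C8 as its only carbon and H8 as one of the hydrogens on it. In the product `CNN(C)[NH:6][CH2:1][CH2:8]O` the carbon C1 is a saturated methylene between N6 and C8, and its link to N6 is drawn single. Three bonds therefore change on paper: C1-H8 forms, C8-C1 forms, and C8-H8 breaks. The three reacting atoms C1, H8 and C8 make a three-membered ring at the saddle point. The product side is one molecule.

What should one make of this without a computer? The forecaster pictured C1 as a singlet aminocarbene carbon with a lone pair and an empty orbital. It reasoned that the neighbouring nitrogen feeds that empty orbital, so that C1 should be reluctant to take up a hydride-like hydrogen. The forecaster thought the hydroxyl oxygen next to C8 would give some help as the hydrogen departs. The forecaster concluded that the barrier should stand above that of an unstabilised carbene. For the geometry the forecaster expected the hydrogen to bridge the two carbons with its new bond roughly half made, while the carbon-carbon contact should still be long.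

Now the height of the climb. The calculation gives a barrier in electronic energy at B3LYP-D3/TZVP in the gas phase (above the separate reactants, each as the data set optimised it on its own) that comes to 23.7 kcal/mol. On the barrier: the blind forecast of 30.0 kcal/mol for the barrier in electronic energy at B3LYP-D3/TZVP in the gas phase (above the separate reactants, each as the data set optimised it on its own) lies 6.3 kcal/mol over the calculated value. For the balance between the two sides the calculation gives a reaction energy in electronic energy at B3LYP-D3/TZVP in the gas phase (between the molecules of the two sides, each as the data set optimised it on its own) that comes to -58.9 kcal/mol. For the back reaction it gives an 82.6 kcal/mol reverse barrier in electronic energy at B3LYP-D3/TZVP in the gas phase (above the product as the data set optimised it on its own).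

Next the shape of the three-membered ring. The calculated saddle point has lengths of 1.19 Å for C1-H8 and 2.30 Å for C8-C1 and 1.46 Å for C8-H8 at the transition state. On the bond from the hydrogen to C1: the forecast of 1.35 Å for C1-H8 is 0.16 Å longer than the calculated value. On the carbon-carbon contact: the forecast of 2.30 Å for C8-C1 is exactly the calculated value and counts as a hit.

Distances alone do not say how much bonding is there, and the question of the two new bonds needs bond orders. A word on what these mean: bond orders are Wiberg bond orders in the IAO basis and charges are IAO charges, at B3LYP-D3(BJ)/def2-SVP on the data set's geometries. The calculation finds C1-H8 with a bond order of 0.65 at the transition state and C8-C1 with a bond order of 0.50, and for the methanol bond that breaks it finds C8-H8 with a bond order of 0.29. On how far each new bond has come: C1-H8 has made 69% of its change in bond order, and C8-C1 has made 51% of its change in bond order. For the link from C1 to the nitrogen the calculation finds C1-N6 with a bond order of 1.29. Charges at the three ring atoms complete the picture: the calculation puts a charge of -0.29 e on C1, a charge of 0.17 e on H8 and a charge of -0.14 e on C8.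

In short: a barrier of 23.7 kcal/mol in electronic energy at B3LYP-D3/TZVP in the gas phase (above the separate reactants, each as the data set optimised it on its own); C1-H8 further along than C8-C1 at the transition state.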